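Let us start with the ring of three atoms at the saddle point, and then draw the rest around it. The starting material is `C[c:3]1[c:4](O)[n:1][nH][c:5]1C`, a ring of five atoms: N1, the nitrogen that carries a hydrogen, C5, C3 and C4. C5 and C3 each bear a methyl group, and C4 bears the hydroxyl group. The product is `C[C:3]1=[C:4](O)[N:1]2N[C:5]21C`. What is new in it? C5-N1 forms, a bond right across the old ring. The product drawing therefore holds two fused rings that share this new bond. On one side lie N1, the nitrogen with its hydrogen, and C5. On the other side lie N1, C5, C3 and C4.

The drawings show what comes along with that closure. C5-C3 drops to a single bond. C4-C3 rises to a double bond. C4-N1 drops to a single bond. C5 ends up with four single bonds, and N1 with three.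

So the step is plain to draw. How high is the saddle point above the starting ring? Where does the bicyclic product lie? And how does each answer move when we change the functional and the basis set? Before any energy goes on the board we fix our convention: the level is B3LYP-D3(BJ)/def2-SVP in the gas phase and the energies are given in electronic energy, unless something else is named; a barrier is counted from the minimum at the reactant end of the path.

For the climb, the calculation gives a barrier of 101.8 kcal/mol in electronic energy above the minimum at the reactant end of the path at B3LYP-D3(BJ)/def2-SVP in the gas phase. For the other end of the path it gives a reaction energy of 81.2 kcal/mol in electronic energy between the minima at the two ends of the path at B3LYP-D3(BJ)/def2-SVP in the gas phase.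

Now we take the next functional. The calculation gives a barrier of 98.7 kcal/mol in electronic energy above the minimum at the reactant end of the path at M06-2X/def2-TZVP//B3LYP-D3(BJ)/def2-SVP in the gas phase. Against our starting number, going from B3LYP-D3(BJ)/def2-SVP to M06-2X/def2-TZVP//B3LYP-D3(BJ)/def2-SVP, in electronic energy in the gas phase, lowers the barrier, counted from the minimum at the reactant end of the path, by 3.0 kcal/mol. The product end comes out with a reaction energy of 74.9 kcal/mol in electronic energy between the minima at the two ends of the path at M06-2X/def2-TZVP//B3LYP-D3(BJ)/def2-SVP in the gas phase.

Then we turn to the third functional. Here the calculation gives a barrier of 96.6 kcal/mol in electronic energy above the minimum at the reactant end of the path at ωB97M-V/def2-TZVP//B3LYP-D3(BJ)/def2-SVP in the gas phase, and for the product end a reaction energy of 74.5 kcal/mol in electronic energy between the minima at the two ends of the path at ωB97M-V/def2-TZVP//B3LYP-D3(BJ)/def2-SVP in the gas phase. Set beside where we began, going from B3LYP-D3(BJ)/def2-SVP to ωB97M-V/def2-TZVP//B3LYP-D3(BJ)/def2-SVP, in electronic energy in the gas phase, lowers the barrier, counted from the minimum at the reactant end of the path, by 5.1 kcal/mol.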